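Which groups sit on or next to the reacting atoms of this step, `C[N+:2](=[CH2:1])[N-:6]C(=O)C(F)(F)F.CCOC(=O)[C:5]#[CH:7]>>CCOC(=O)[C:5]1=[CH:7][CH2:1][N:2](C)[N:6]1C(=O)C(F)(F)F`?

The step drawn here, read from left to right, is a 1,3-dipolar cycloaddition of an azomethine imine to an alkyne.

What stands at the reacting atoms of the nitrogen partner, `C[N+:2](=[CH2:1])[N-:6]C(=O)C(F)(F)F`? Its methylene end, C1, is doubly bonded to N2. N2 bears a methyl group and a formal positive charge. N6, the neighbouring nitrogen, bears a formal negative charge and the trifluoroacetyl group.

What stands at the two ends of the triple bond in `CCOC(=O)[C:5]#[CH:7]`? This molecule is the ethyl ester of a terminal alkyne. C5 carries the ester group, and C7, the other end of the triple bond, carries a hydrogen.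

What is on the right of the arrow? One molecule stands there, `CCOC(=O)[C:5]1=[CH:7][CH2:1][N:2](C)[N:6]1C(=O)C(F)(F)F`. Its five-membered ring contains both nitrogens and three carbons, and the molecule carries no formal charges.

Which bonds are new? Two bonds form. C1-C7 forms between the methylene end and the hydrogen-bearing alkyne carbon. N6-C5 forms between the acylated nitrogen and the ester-bearing alkyne carbon.

Which bonds are gone? None of the drawn bonds is lost entirely. C1-N2 drops to a single bond. C7-C5, triple on the left, is a double bond on the right.

What stands side by side in the new ring? The trifluoroacetyl group and the ester group sit on neighbouring ring atoms, N6 and C5, and C1 is a ring methylene.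

Everything here is at B3LYP-D3(BJ)/def2-SVP in the gas phase, the geometries and harmonic frequencies too; in this class two molecules become one; a reaction energy here is the product side's energy less the reactant side's, taken between the separate, relaxed molecules of the two sides. For this step the calculation gives a reaction energy of -64.7 kcal/mol in electronic energy and of -60.5 kcal/mol with zero-point energy: its correction is +4.2 kcal/mol. Every vibration keeps some energy even at absolute zero, its zero-point energy; two molecules end as one, so free motion has turned into further vibrations, and the product side holds more zero-point energy. Leaving the class aside and counting all 22,029 computed steps in which two molecules become one, none larger than 28 non-hydrogen atoms, the corrections have their median at +4.5 kcal/mol; +3.4 kcal/mol to +5.6 kcal/mol holds four in five; without a class to go by, the estimate is the electronic reaction energy plus 4.5 kcal/mol, give or take 1.1 kcal/mol. That margin comes from the classes counted, most of them cycloadditions, and holds less often outside them. +4.4 kcal/mol is the median correction of 137 counted steps of this one class; four in five of them lie from +4.0 kcal/mol to +4.7 kcal/mol; this step's own correction lies inside that range. With the class known, add 4.4 kcal/mol to a further step's electronic reaction energy to get the one with zero-point energy, with a margin of 0.4 kcal/mol, that range's farthest reach from its median; a margin here is on the correction alone, not on the reaction energy's own accuracy. For this step the coarser estimate is -60.2 kcal/mol, the computed value -60.5 kcal/mol: 0.3 kcal/mol away, inside the coarser rule's margin of 1.1 kcal/mol. With the class known, -64.7 kcal/mol plus 4.4 kcal/mol comes to -60.3 kcal/mol, which leaves 0.2 kcal/mol to the computed -60.5 kcal/mol, inside the class's margin of 0.4 kcal/mol; on this step the class's rule is the closer of the two.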